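The groups beside the metal are the place to start on your question of what this step does: `c1ccc([C@@H]2[C@@H]([OH:9])c3ccccc3[C:8]2=[O:7])cc1.[IrH+:3]<-1<-2<-3<-45(<-[c-]6(C)[c]1([c]4(C)[c]2([c]36C)C)C)<-[NH2:6]CC[N:5]5S(=[O:2])(c1ccc(C)cc1)=O>>c1ccc(C2[C@@H]([OH:9])c3ccccc3[C@@H:8]2[OH:7])cc1.[Ir+:3]<-1<-2<-3<-45(<-[c]6([c]1([c]2([c-]4(C)[c]36C)C)C)C)[N:5](CC[NH:6]5)S(=[O:2])(=O)c1ccc(C)cc1`. In the starting complex Ir3 carries pentamethylcyclopentadienyl and a tosylated ethylenediamine. Behind both geometries and energies stands OrbMol v2, a neural network potential. The whole is neutral, as the charges drawn on the metal and on its ring cancel. The hydride H3 sits on Ir3, the proton H6 sits on the amine nitrogen N6, and the partner is an indanone whose carbonyl group joins C8 to O7, with a phenyl group and a hydroxyl group on its ring. N5, the other nitrogen of the diamine, carries the tosyl group with its sulfonyl oxygen O2, and the hydroxyl group holds H9. As drawn, the step is a transfer of two hydrogens, one from iridium and one from nitrogen, to a carbonyl group. As drawn, C8-H3 and O7-H6 form while Ir3-H3 and N6-H6 break.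

The drawing leaves some questions open. How does the ketone meet the catalyst? The aromatic ring on C8 faces the ring ligand of Ir3, and the opposite arrangement was not computed. Do the partners drift apart? The two molecules make up a single complex at the start and at the end. Does the hydroxyl hydrogen H9 reach the sulfonyl oxygen O2 along the way? The contact H9···O2 is 2.0 Å at all three points. How far has the transfer gone at the saddle point? At the saddle point the hydride lies nearer to carbon than to the metal but still bridges both, and the proton is on the move.

Now the shape, starting with the hydride. Ir3-H3 is 1.58 Å in the first minimum and 1.85 Å in the transition structure. C8-H3 is 1.25 Å at the saddle point and 1.10 Å in the second minimum. Next comes the proton. N6-H6 moves from 1.02 Å in the first minimum to 1.20 Å in the transition structure. The angle N6-H6-O7 is 164° at the transition state. In the second minimum O7-H6 comes to 0.97 Å. The saddle-point length of O7-H6 is left out, as the method fixes it less well. The carbonyl group follows along. In the first minimum O7-C8 is 1.21 Å, at the saddle point 1.32 Å, in the second minimum 1.41 Å. Around the metal, the diamine answers as well. Ir3-N6 is 2.16 Å in the first minimum, 2.10 Å in the transition structure and 1.95 Å in the second minimum. Ir3-N5 goes from 2.14 Å through 2.10 Å at the saddle point to 2.05 Å.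

OrbMol v2 aims to copy ωB97M-V/def2-TZVPD, and a small network taught at that level on like steps corrected the electronic energies. Turn to the energies. Zero-point energy is missing from the electronic energies, and a hydrogen moves in this step. Numbers mean gas-phase electronic energy, measured from the first minimum. This step has a 22.8 kcal/mol barrier. Only one starting conformer and arrangement of the partners was followed. The second minimum sits 10.4 kcal/mol above the first, and this step carries an activation barrier of 12.4 kcal/mol for the way back. Only this step of the cycle was computed.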